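Which number is the barrier of this step, when one saddle point can be quoted in so many ways?

Let's start from the structures: `CC(C)C[C:4]1=[CH:7][CH2:1]N(C)[CH2:8]1>>CC(C)C[c:4]1[cH:7][cH:1]n(C)[cH:8]1.[H][H]`. The ring holds five atoms, four carbons and a nitrogen. The nitrogen carries a methyl group and is bonded to C1 and C8, the two carbons that each give up a hydrogen. C8 is also bonded to C4, which carries the isobutyl group and the drawn double bond to C7, and C7 in turn is bonded to C1. Reading across the arrow, H1-C1 and C8-H8 break, and H1-H8 forms. C1-C7 and C4-C8 gain double-bond character, and C7-C4 drops to a single bond.

As drawn, from left to right, this step is a loss of dihydrogen from a five-membered ring (a 1,4-elimination across the ring).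

What is open? How high does the saddle point stand above the reactant, and how far does that figure move when the kind of energy, the method or the medium changes? And where does the path end?

Every barrier needs its convention stated. What follows is electronic energy at ωB97M-V/def2-TZVP on geometries from B3LYP-D3(BJ)/def2-SVP in the gas phase wherever nothing else is named, with each barrier counted from the reactant at its lowest located minimum. On that footing the step comes with a barrier in electronic energy above the reactant at its lowest located minimum at ωB97M-V/def2-TZVP//B3LYP-D3(BJ)/def2-SVP in the gas phase that comes to 47.9 kcal/mol.

Now walk through the kinds of energy, one correction at a time. Start with the zero-point vibrations. The step then carries a barrier in electronic energy with zero-point energy above the reactant at its lowest located minimum at ωB97M-V/def2-TZVP//B3LYP-D3(BJ)/def2-SVP in the gas phase that comes to 43.5 kcal/mol.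

The enthalpy of activation is the heat content of the saddle point minus that of the reactant: electronic energy plus zero-point and thermal terms, taken at constant pressure. For this step the calculation arrives at a barrier in enthalpy above the reactant at its lowest located minimum at ωB97M-V/def2-TZVP//B3LYP-D3(BJ)/def2-SVP in the gas phase that comes to 43.0 kcal/mol.

Then comes free energy. Here the step has a barrier in free energy (harmonic, 1 atm) above the reactant at its lowest located minimum at ωB97M-V/def2-TZVP//B3LYP-D3(BJ)/def2-SVP in the gas phase that comes to 44.0 kcal/mol.

Two further choices belong to free energy: how the low modes are handled and which standard state applies. The treatment of the low modes gives a barrier in free energy (low modes after Grimme, 1 atm) above the reactant at its lowest located minimum at ωB97M-V/def2-TZVP//B3LYP-D3(BJ)/def2-SVP in the gas phase that comes to 43.9 kcal/mol. With the standard state changed, the step shows a barrier in free energy (harmonic, 1 M) above the reactant at its lowest located minimum at ωB97M-V/def2-TZVP//B3LYP-D3(BJ)/def2-SVP in the gas phase that comes to 44.0 kcal/mol. Both choices made at once leave a barrier in free energy (low modes after Grimme, 1 M) above the reactant at its lowest located minimum at ωB97M-V/def2-TZVP//B3LYP-D3(BJ)/def2-SVP in the gas phase that comes to 43.9 kcal/mol.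

Next, keep the geometries and swap the method. On the geometries optimised at B3LYP-D3(BJ)/def2-SVP, the saddle point's and those of the minima on both sides, the barrier in electronic energy above the reactant at its lowest located minimum in the gas phase comes to 45.6 kcal/mol at B3LYP-D3(BJ)/def2-SVP, 46.4 kcal/mol at B3LYP-D3(BJ)/def2-TZVP, 49.8 kcal/mol at M06-2X/6-31G(d), 44.7 kcal/mol at PBE0-D3(BJ)/def2-SVP and 47.9 kcal/mol at ωB97M-V/def2-TZVP.

Each of these can also be set against the method that made the geometries. Going from B3LYP-D3(BJ)/def2-SVP to B3LYP-D3(BJ)/def2-TZVP//B3LYP-D3(BJ)/def2-SVP, in electronic energy in the gas phase, moves the barrier, counted from the reactant at its lowest located minimum, by 0.8 kcal/mol, which counts as about the same. Going from B3LYP-D3(BJ)/def2-SVP to PBE0-D3(BJ)/def2-SVP//B3LYP-D3(BJ)/def2-SVP, in electronic energy in the gas phase, moves the barrier, counted from the reactant at its lowest located minimum, by 0.9 kcal/mol, which counts as about the same. Going from B3LYP-D3(BJ)/def2-SVP to M06-2X/6-31G(d)//B3LYP-D3(BJ)/def2-SVP, in electronic energy in the gas phase, raises the barrier, counted from the reactant at its lowest located minimum, by 4.3 kcal/mol.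

The medium comes last, with two continuum treatments for each of two solvents. Going from the gas phase to a conductor-like polarizable continuum model of acetonitrile at B3LYP-D3(BJ)/def2-SVP, in electronic energy, lowers the barrier, counted from the reactant at its lowest located minimum, by 1.1 kcal/mol, and going from the gas phase to the SMD (solvation model based on density) continuum model of acetonitrile at B3LYP-D3(BJ)/def2-SVP, in electronic energy, moves the barrier, counted from the reactant at its lowest located minimum, by 1.0 kcal/mol, which counts as about the same. Going from the gas phase to a conductor-like polarizable continuum model of toluene at B3LYP-D3(BJ)/def2-SVP, in electronic energy, moves the barrier, counted from the reactant at its lowest located minimum, by 0.6 kcal/mol, which counts as about the same, and going from the gas phase to the SMD (solvation model based on density) continuum model of toluene at B3LYP-D3(BJ)/def2-SVP, in electronic energy, moves the barrier, counted from the reactant at its lowest located minimum, by 0.3 kcal/mol, which counts as about the same.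

Where does the step lead? The path ends at `CC(C)Cc1ccn(C)c1` with dihydrogen, and the calculation assigns it a 6.1 kcal/mol reaction energy in electronic energy between the minima at the two ends of the path at ωB97M-V/def2-TZVP//B3LYP-D3(BJ)/def2-SVP in the gas phase. Beside it stands a 4.3 kcal/mol reaction energy in electronic energy between the minima at the two ends of the path at B3LYP-D3(BJ)/def2-SVP in the gas phase.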